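What could the forecaster see? It saw the structures of the step, the bonds that change, the level and the medium. Of the calculation it saw no number.

The step as drawn is `C/[N:2]=[C:5](\C)[O:7][c:8]1cccc(F)c1>>C[N:2]([C:5](C)=[O:7])[c:8]1cccc(F)c1`.

As drawn, from left to right, this step is a Chapman rearrangement.

Which bonds are involved? On the left, C8 of the fluorinated aryl ring is bonded to O7. O7 is bonded to C5, and C5 is double-bonded to N2, which carries a methyl group. On the right, C8 is bonded to N2, and C5 is double-bonded to O7. C8-N2 forms and C8-O7 breaks in the same step. C5-N2 drops to a single bond, while O7-C5 rises to a double bond. The methyl group on C5 stays where it is, and so does the fluorine on the ring.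

How hard should the move of C8 be? The forecaster reasoned that the climb would be hard because the migrating group was an aryl carbon that could not invert. It reasoned that N2 would meet C8 at a poor attack angle. It thought that the aryl ring would give up part of its pi stabilisation at the top of the climb. It expected the meta fluorine to lower the barrier only slightly.

What should the transition state look like? The forecaster pictured C8 bound to both N2 and O7 at once. It expected both partial bonds to be long and nearly equal, with C8-N2 expected to be slightly longer than C8-O7. The forecaster judged the shift to be roughly symmetric in bonding progress. That should make the transition state central.

With the forecast laid out, what does the path itself look like? The optimised saddle point has a single imaginary frequency of 587i cm-1, and the path has a single stage. In that mode of motion, C8-N2 makes up 46% of the stretching of the two forming and breaking bonds in the imaginary mode, and C8-O7 makes up 54% of the stretching of the two forming and breaking bonds in the imaginary mode.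

How high is the climb? Energies are given in free energy (harmonic, 1 atm) at ωB97M-V/def2-TZVP//B3LYP-D3(BJ)/def2-SVP in the gas phase, unless something else is named, and a barrier is counted from the minimum at the reactant end of the path. For the passage of C8 from O7 to N2 the calculation gives a 39.2 kcal/mol barrier in free energy (harmonic, 1 atm) above the minimum at the reactant end of the path at ωB97M-V/def2-TZVP//B3LYP-D3(BJ)/def2-SVP in the gas phase. The blind forecast of 38.0 kcal/mol for the barrier in free energy (harmonic, 1 atm) above the minimum at the reactant end of the path at ωB97M-V/def2-TZVP//B3LYP-D3(BJ)/def2-SVP in the gas phase was 1.2 kcal/mol too low, which counts as a hit.

Where does the path end? Between its two ends lies a reaction energy of -15.2 kcal/mol in free energy (harmonic, 1 atm) between the minima at the two ends of the path at ωB97M-V/def2-TZVP//B3LYP-D3(BJ)/def2-SVP in the gas phase.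

What are the distances around C8? On the oxygen side, the optimised geometry has C8-O7 measuring 1.38 Å at the reactant end of the path and C8-O7 measuring 1.68 Å at the transition state. The forecast of 1.95 Å for C8-O7 was 0.27 Å too long.

On the nitrogen side, the path has C8-N2 measuring 1.81 Å and C8-N2 measuring 1.42 Å at the product end of the path. The blind forecast of 2.00 Å for C8-N2 at the transition state was 0.19 Å too long.

How does the charge move among the reacting atoms? Charges are IAO charges and bond orders are Wiberg bond orders in the IAO basis, at B3LYP-D3(BJ)/def2-SVP. The nitrogen goes from N2 with a charge of -0.33 e at the reactant end of the path to N2 with a charge of -0.22 e at the transition state. The oxygen goes from O7 with a charge of -0.33 e at the reactant end of the path to O7 with a charge of -0.39 e at the transition state. The migrating carbon goes from C8 with a charge of 0.22 e at the reactant end of the path to C8 with a charge of 0.25 e at the transition state.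

What do the bonds look like at the saddle point? Around the migrating carbon there is a C8-N2 bond order of 0.52 and a C8-O7 bond order of 0.59. In the core of the molecule there is an O7-C5 bond order of 1.26 and a C5-N2 bond order of 1.56.

Where on the path, then, does the saddle point stand? C8-N2 has made 50% of its change in bond order, and C8-O7 has made 40% of its change in bond order. On average the two forming and breaking bonds stand at 45% of their change in bond order. The blind forecast that the transition state would be central holds: this is a central transition state.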